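Methyl groups stand at three places on or next to the reacting atoms of `C/[N+:2]([CH2-:6])=[CH:3]\C.CS[C:5]#[C:9]C>>CS[C:5]1=[C:9](C)[C@@H:3](C)[N:2](C)[CH2:6]1`: on N2 and on C3 of one reactant and on C9 of the other, whose C5 carries a methylthio group bonded through sulfur. As drawn, from left to right, this step is a 1,3-dipolar cycloaddition of an azomethine ylide to an alkyne. The ylide, `[CH2-:6]/[N+:2](C)=[CH:3]/C`, is a neutral molecule with separated formal charges: N2 carries the positive charge and a double bond to C3, while C6, a methylene end, carries the negative charge and a single bond to N2. C3 also holds one hydrogen. The second reactant, `C[C:9]#[C:5]SC`, is an open-chain alkyne in which a triple bond joins C5 and C9. The single product, `CS[C:5]1=[C:9](C)[C@@H:3](C)[N:2](C)[CH2:6]1`, contains a five-membered ring made up of N2, C3, C9, C5 and C6, and it carries no formal charges. Two bonds are new on the product side: C3-C9 and C6-C5. N2-C3 drops to a single bond. C9-C5 drops to a double bond, the one double bond of the ring. C3 becomes a stereocentre, drawn as one configuration. A reaction energy is the difference between the separate, relaxed molecules of the two sides; the comparison is of electronic energies in the gas phase; the geometries come from B3LYP-D3(BJ)/def2-SVP and stay the same at both levels. This step's reaction energy is -86.1 kcal/mol at M06-2X/def2-TZVP and -91.9 kcal/mol at ωB97M-V/def2-TZVP; that is a shift of -5.8 kcal/mol. For this class (482 counted steps), the shift has a median of -5.5 kcal/mol, eight of ten from -6.7 kcal/mol to -4.3 kcal/mol; among those counted, this step lies inside that span. Given a further step of the class, the class's rule gives that step's reaction energy at ωB97M-V/def2-TZVP as the one at M06-2X/def2-TZVP less 5.5 kcal/mol, give or take 1.2 kcal/mol (how far that span reaches from its median); such a margin covers the move from one level to the other and says nothing of the error left at the second. Worked on this step, -86.1 kcal/mol less 5.5 kcal/mol makes -91.6 kcal/mol, against -91.9 kcal/mol at ωB97M-V/def2-TZVP, 0.3 kcal/mol away, inside the margin.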